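The reactant `C/N=C1/C[O:3][CH2:4][O:9]1` is a five-membered ring in which the methylene carbon C4 sits between the two ring oxygens O3 and O9. C4 carries the two hydrogens H4a and H4b. On the other side of the ring, O9 is bonded to a carbon that bears an exocyclic imine with a methyl group on nitrogen, and O3 is bonded to a ring methylene group. In the labelled reaction `C/N=C1/C[O:3][CH2:4][O:9]1>>C/N=C1/C[O+:3]=[C-:4][O:9]1.[H][H]` both hydrogens depart from the same carbon. C4-H4b breaks, C4-H4a breaks, and H4b-H4a forms, so the reacting atoms C4, H4a and H4b make up a ring of three atoms at the transition state. The products are dihydrogen and `C/N=C1/C[O+:3]=[C-:4][O:9]1`, drawn with a positive charge on O3 and a negative charge on C4, a carbon that keeps only its two bonds to oxygen.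

From the structures the forecaster reasoned that giving up two carbon-hydrogen bonds for a single bond between the hydrogens should cost a great deal of energy, even with two oxygens next to the deficient carbon. It expected a very high barrier for an elimination through three centres. The forecaster thought that the transition state would lie late and would look like the carbene with dihydrogen beside it. The forecaster also pictured a staggered course, in which one hydrogen would stretch away and swing toward its partner, and the second carbon-hydrogen bond would give way only afterwards. The two hydrogens were thought to be close to equivalent, and the forecaster guessed that C4-H4a would lengthen ahead of C4-H4b. Because of this staggering, the forecaster concluded that the path should read as two stages.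

To follow the path, two conventions are needed: energies are given in electronic energy at B3LYP-D3(BJ)/def2-SVP in the gas phase, unless something else is named, and a barrier is counted from the minimum at the reactant end of the path. For the bonds, the bond orders are of Wiberg's kind, in the IAO basis.

The place to look at is the top of the profile, with attention to the triangle of C4, H4a and H4b and to how the two carbon-hydrogen distances compare with the distance between the hydrogens. The calculation finds that 32% into the stretch of the path in which the bonds change, the electronic energy at B3LYP-D3(BJ)/def2-SVP in the gas phase stands at 82.1 kcal/mol above the minimum at the reactant end of the path; H4b-H4a is 1.11 Å long (bond order 0.23), C4-H4b is 1.17 Å long (0.69), C4-H4a is 1.79 Å long (0.57). Where does the transition state lie? In the calculation, the transition state lies at 32% of the stretch of the path in which the bonds change. On its position, the blind forecast that the transition state would be late does not hold: judged by how far the bond changes have come, the transition state is early.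

How high is the climb? The calculation gives a barrier of 82.1 kcal/mol in electronic energy above the minimum at the reactant end of the path at B3LYP-D3(BJ)/def2-SVP in the gas phase. With the energy taken at the second level on the same geometry it gives a barrier of 87.3 kcal/mol in electronic energy above the minimum at the reactant end of the path at ωB97M-V/def2-TZVP//B3LYP-D3(BJ)/def2-SVP in the gas phase. Against these values, the blind forecast of 72.0 kcal/mol for the barrier in electronic energy above the minimum at the reactant end of the path at B3LYP-D3(BJ)/def2-SVP in the gas phase came out 10.1 kcal/mol too low.

Beyond the saddle point the question is what remains of the two bonds to carbon, and how far the pair of hydrogens has become a molecule of its own. The calculation finds that 76% into the stretch of the path in which the bonds change, the electronic energy at B3LYP-D3(BJ)/def2-SVP in the gas phase stands at 63.2 kcal/mol above the minimum at the reactant end of the path; H4b-H4a is 0.83 Å long (bond order 0.82), C4-H4b is 1.68 Å long (0.17), C4-H4a is 2.33 Å long (0.13).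

What remains is how the three bond changes are spread over the path. For the two bonds to carbon, C4-H4a reaches half of its change at 40% of the stretch of the path in which the bonds change, and C4-H4b reaches half of its change at 45% of that stretch. For the new bond, H4b-H4a reaches half of its change at 46% of that stretch. On the sequence, the blind forecast that C4-H4a would change before C4-H4b along the path has the numbers leaning in its favour: they put C4-H4a ahead, though not by enough on every measure for a firm call. On the shape of the path, the forecast that the path would run in two stages does not hold: the path runs in one stage.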